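The 3-pyridyl member: `[CH2:6]=[S+:9][O-:4].C/[CH:1]=[CH:3]\c1cccnc1>>C[C@H:1]1[O:4][S:9][CH2:6][C@H:3]1c1cccnc1`

The trifluoromethyl member: `[CH2:6]=[S+:9][O-:4].C/[CH:1]=[CH:3]\C(F)(F)F>>C[C@H:1]1[O:4][S:9][CH2:6][C@H:3]1C(F)(F)F`

As drawn, from left to right, either reaction is a 1,3-dipolar cycloaddition of a sulfine (a thiocarbonyl oxide) to an alkene.

The single change between the two structures is the group on C3: a pyridine ring in the 3-pyridyl member, a carbon bearing three fluorines in the trifluoromethyl member. The pyridine ring is joined to C3 through the ring carbon two bonds from its nitrogen. Everything else is drawn alike. The sulfine is the same molecule in both: C6 is a methylene end doubly bonded to S9, S9 carries the formal positive charge, and O4, singly bonded to S9, carries the formal negative charge. Each alkene has its double bond between C1 and C3, with a methyl group on C1, drawn cis to the group on C3. In both reactions two bonds form, C6-C3 and O4-C1. No bond is drawn as breaking outright: C6-S9 drops to a single bond, and C3-C1 drops to a single bond. The changed group therefore sits directly on an atom that gains a bond. Each product is an uncharged, saturated five-membered ring of C1, O4, S9, C6 and C3, with stereocentres drawn at C1 and C3.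

The two barriers have the same kind of zero: the separated molecules; electronic energy and the gas phase apply to every barrier here; gaps of 1.0 kcal/mol or less are left uncalled; each structure is the one optimised at B3LYP-D3(BJ)/def2-SVP, whatever the level of its energy.

The 3-pyridyl member comes to a barrier of 8.9 kcal/mol at B3LYP-D3(BJ)/def2-SVP, the trifluoromethyl member to one of 6.5 kcal/mol; the gap is 2.4 kcal/mol, and the lower barrier is the trifluoromethyl member's.

For the 3-pyridyl member the barrier at B3LYP-D3(BJ)/def2-TZVP is 17.0 kcal/mol, for the trifluoromethyl member it is 15.6 kcal/mol; the gap is 1.4 kcal/mol, and the lower barrier is the trifluoromethyl member's.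

The change from B3LYP-D3(BJ)/def2-SVP to B3LYP-D3(BJ)/def2-TZVP moves the 3-pyridyl member's barrier by +8.1 kcal/mol and the trifluoromethyl member's by +9.1 kcal/mol; with its sign, as the trifluoromethyl member's barrier less the 3-pyridyl member's, the gap reads -2.4 kcal/mol and then -1.4 kcal/mol: a move of 1.0 kcal/mol.

For the 436 pairs counted in this class, which 356 reactions make up, the median size of a barrier's move is 9.1 kcal/mol, that of a gap's move 0.9 kcal/mol; 1.5 kcal/mol or less is the move of eight gaps in ten; where the gap is called at B3LYP-D3(BJ)/def2-SVP, in 297 pairs, the order holds at B3LYP-D3(BJ)/def2-TZVP in 243, turns in none and is too close to call in 54; this pair is among those counted.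

Where a further pair of the class comes in, the gap at B3LYP-D3(BJ)/def2-TZVP is estimated as the gap at B3LYP-D3(BJ)/def2-SVP, plus or minus 1.5 kcal/mol in eight cases of ten; against a gap's 0.9 kcal/mol, a barrier's own median move is 9.1 kcal/mol: twice as much or more; these numbers are on the change of level alone, not on how true either level is.

The gap of this pair moves by 1.0 kcal/mol, which lies within the 1.5 kcal/mol that covers eight cases of ten; and the order stands: the lower barrier is the trifluoromethyl member's at B3LYP-D3(BJ)/def2-SVP and at B3LYP-D3(BJ)/def2-TZVP.

How often such an estimate holds was counted on some computed cases of the class; for further cases it may hold less often.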